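Read off `C=CC[N:1]=[N+:2]=[N-:6].C[C:5](C)=[CH2:9]>>C=CC[N:1]1[N:2]=[N:6][CH2:9][C:5]1(C)C`: N1-C5 and N6-C9 are the new bonds to make, and on the breaking side stand N1-N2 and C5-C9, each a double bond that ends up single. As drawn, from left to right, this step is a 1,3-dipolar cycloaddition of an azide to an alkene.

The azide is allyl azide, `C=CC[N:1]=[N+:2]=[N-:6]`. Its chain of three nitrogens runs N1, N2, N6: N1 carries the allyl group through that group's methylene carbon and is double-bonded to N2, N2 bears the formal plus charge, and N6, at the open end of the chain, bears the formal minus charge. N2-N6 is drawn as a double bond in both the azide and the product. The alkene is isobutene, `[CH2:9]=[C:5](C)C`: C5 carries two methyl groups, and C9 is a bare methylene end with two hydrogens. The pairing as drawn joins the allyl-bearing nitrogen N1 to the dimethyl carbon C5, and the open end N6 to the methylene end C9. The allyl group has a carbon-carbon double bond of its own, and that bond takes no part as drawn. No hydrogen moves in this step and no group leaves: the two molecules go whole into one product.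

The product `C=CC[N:1]1[N:2]=[N:6][CH2:9][C:5]1(C)C` has one new five-membered ring, closed through N1, N2, N6, C9 and C5. The formal charges are gone. N1 now has three single bonds, one of them to the allyl group. C5 bears N1, C9 and its two methyl groups, and C9 stands as a methylene between C5 and N6.

Electronic energies in the gas phase, barriers from the separated molecules; both levels on geometries from B3LYP-D3(BJ)/def2-SVP. From B3LYP/def2-SVP to B3LYP-D3(BJ)/def2-SVP this step's barrier goes from 22.2 kcal/mol to 14.1 kcal/mol: by -8.1 kcal/mol. Of its class 443 steps are computed alike: for them that move has a median of -7.8 kcal/mol, and eight of ten lie between -9.4 kcal/mol and -6.3 kcal/mol: this step lies inside that span. Add the class's median to a barrier at B3LYP/def2-SVP: in eight of ten or more of these steps the sum lay within 1.6 kcal/mol of the barrier at B3LYP-D3(BJ)/def2-SVP; on a next step of the class allow for as much. For this step the sum is 14.4 kcal/mol and the barrier at B3LYP-D3(BJ)/def2-SVP 14.1 kcal/mol: 0.3 kcal/mol apart, within the allowance.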